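`FC(F)(F)[C:8]#[N+:1][O-:2].Clc1cccc([C:6]#[N:7])c1`

A trifluoromethyl group sits on C8, the carbon end of one partner. C8 is triple-bonded to N1, and N1 carries O2; N1 bears the formal positive charge and O2 the formal negative one. In the other partner a chlorophenyl ring sits on C6, with the chlorine meta to the cyano group, and N7 is the end atom of that cyano group.

The step as drawn is `FC(F)(F)[C:8]#[N+:1][O-:2].Clc1cccc([C:6]#[N:7])c1>>FC(F)(F)[c:8]1[n:1][o:2][c:6](-c2cccc(Cl)c2)[n:7]1`. As drawn, from left to right, this step is a 1,3-dipolar cycloaddition of a nitrile oxide to a cyano group. Two bonds form, C8-N7 and O2-C6, and the atoms C8, N1, O2, C6 and N7 close a ring of five atoms.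

How high is the barrier of this step, and is there one number for it? Here the level is ωB97M-V/def2-TZVP//B3LYP-D3(BJ)/def2-SVP in the gas phase, energies are told in electronic energy and a barrier is measured from the separated molecules, save where something else is named. On that count the calculation finds a barrier that comes to 13.6 kcal/mol in electronic energy above the separated molecules at ωB97M-V/def2-TZVP//B3LYP-D3(BJ)/def2-SVP in the gas phase.

From where is that climb counted? The separated molecules are one starting point. The same saddle point also carries a barrier that comes to 18.9 kcal/mol in electronic energy above the complex of the two partners at ωB97M-V/def2-TZVP//B3LYP-D3(BJ)/def2-SVP in the gas phase. The geometries have a level of their own, and there the two zeros can be set side by side. Counted from the complex of the two partners the barrier in electronic energy at B3LYP-D3(BJ)/def2-SVP in the gas phase is 7.1 kcal/mol higher than counted from the separated molecules. The depth of the complex is no sharp number here: in a double-zeta basis close partners borrow each other's basis functions, and that lowers both the complex and the transition state by a few kcal/mol against the separated molecules.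

What happens when the structures stay and the level of theory changes? With the saddle point and the minima on both sides kept as optimised at B3LYP-D3(BJ)/def2-SVP, the barrier in electronic energy above the separated molecules in the gas phase comes to 9.8 kcal/mol at B3LYP-D3(BJ)/def2-SVP, 15.9 kcal/mol at M06-2X/def2-TZVP, 14.4 kcal/mol at ωB97X-D/6-311+G(d,p), 16.2 kcal/mol at ωB97X-D/def2-TZVP and 13.6 kcal/mol at ωB97M-V/def2-TZVP.

How far do these levels stand from the level of the geometries? Three cases come one at a time. In electronic energy in the gas phase, the change from B3LYP-D3(BJ)/def2-SVP to M06-2X/def2-TZVP//B3LYP-D3(BJ)/def2-SVP raises the barrier, counted from the separated molecules, by 6.1 kcal/mol. Next come two levels that share a functional and differ in basis set: in electronic energy in the gas phase, the change from B3LYP-D3(BJ)/def2-SVP to ωB97X-D/6-311+G(d,p)//B3LYP-D3(BJ)/def2-SVP raises the barrier, counted from the separated molecules, by 4.6 kcal/mol, and in electronic energy in the gas phase, the change from B3LYP-D3(BJ)/def2-SVP to ωB97X-D/def2-TZVP//B3LYP-D3(BJ)/def2-SVP raises the barrier, counted from the separated molecules, by 6.4 kcal/mol.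

What does a surrounding medium do to the count? Two solvents appear, each in two continuum models. For one solvent, the barrier, counted from the separated molecules, rises by 1.9 kcal/mol on the way from the gas phase into a conductor-like polarizable continuum model of toluene, at B3LYP-D3(BJ)/def2-SVP, in electronic energy, and the barrier, counted from the separated molecules, rises by 1.6 kcal/mol on the way from the gas phase into the SMD (solvation model based on density) continuum model of toluene, at B3LYP-D3(BJ)/def2-SVP, in electronic energy. For the other, the barrier, counted from the separated molecules, rises by 3.5 kcal/mol on the way from the gas phase into a conductor-like polarizable continuum model of acetonitrile, at B3LYP-D3(BJ)/def2-SVP, in electronic energy, and the barrier, counted from the separated molecules, rises by 2.9 kcal/mol on the way from the gas phase into the SMD (solvation model based on density) continuum model of acetonitrile, at B3LYP-D3(BJ)/def2-SVP, in electronic energy.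

Where does the step lead? The path ends at the ring of `FC(F)(F)c1noc(-c2cccc(Cl)c2)n1`. The step has a -60.0 kcal/mol reaction energy in electronic energy between the minima at the two ends of the path at ωB97M-V/def2-TZVP//B3LYP-D3(BJ)/def2-SVP in the gas phase. The path shows a -53.6 kcal/mol reaction energy in electronic energy between the minima at the two ends of the path at B3LYP-D3(BJ)/def2-SVP in the gas phase.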